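The bonds to make and break are labelled in this reaction, `CC[C:3](=[O:6])/[C:5](OC(F)(F)F)=[C:2](/C)[O:9][C:4](C)=O>>CC/[C:3]([O:6][C:4](C)=O)=[C:5](\OC(F)(F)F)[C:2](C)=[O:9]`: O6-C4 is the bond to make, O9-C4 the bond to break. As drawn, from left to right, this step is a 1,5-shift of an acyl group between the two oxygens of an enol ester of a 1,3-dicarbonyl compound.

What do you have in the reactant? Start with the chain of three carbons, C3, C5 and C2. C3 is a ketone carbon: it carries an ethyl group and a double bond to O6. C5, in the middle of the chain, carries a trifluoromethoxy group and is joined to C2 by a carbon-carbon double bond. C2 carries a methyl group and O9. O9 is the enol oxygen, and its second bond goes to C4. And what is C4? It is the carbonyl carbon of an acetyl group, with a methyl group and a doubly bonded oxygen of its own. Neither of those two takes part in any change of bond in this step.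

Where do the other four changes lie? You find them along the path O6, C3, C5, C2, O9. O6-C3 drops to a single bond. C3-C5 rises to a double bond. C5-C2 drops to a single bond. C2-O9 rises to a double bond.

What is new in the product? The acetyl group now stands on O6, and C3 bears the ethyl group, O6 and a double bond to C5. C2 is now the ketone carbon, with its methyl group and O9 as the carbonyl oxygen, while C5 still bears the trifluoromethoxy group.

Barriers from the reactant at its lowest located minimum, in electronic energy, in the gas phase, on geometries optimised at B3LYP-D3(BJ)/def2-SVP. The barrier of this step: 17.3 kcal/mol at M06-2X/def2-TZVP; 14.9 kcal/mol at ωB97M-V/def2-TZVP; the move, -2.4 kcal/mol. For that change the class's median is -2.1 kcal/mol over 160 steps computed alike; eight of ten lie between -2.6 kcal/mol and -1.7 kcal/mol; this step lies inside that span. In eight of ten or more of these steps the class's median, added to the barrier at M06-2X/def2-TZVP, gave the barrier at ωB97M-V/def2-TZVP to within 0.5 kcal/mol: on a next step of the class computed alike allow for that much. Held against this step: the sum, 15.2 kcal/mol, lies 0.3 kcal/mol from the barrier at ωB97M-V/def2-TZVP, 14.9 kcal/mol: inside the allowance.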